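What are the rival ring closures of this dipole with its nitro-bearing alkene, and what barrier does each one have?

All four paths share their two starting structures, so let us begin there. On the dipole `CC(=O)/[CH:2]=[N+:3](\C)[CH2-:8]`, C2 carries the acetyl group, N3 carries a methyl group and C8 is the methylene end. On the alkene `C[C:7]([N+](=O)[O-])=[CH2:9]`, C7 carries a methyl group and the nitro group, and C9 is the methylene end. Every product as drawn holds a five-membered ring. Two new bonds form on every path, and C2-N3 and C7-C9 drop to single bonds. In every transition state, the carbonyl group on C2 is s-cis.

The paths part in two ways. One is the connection. In `CC(=O)/[CH:2]=[N+:3](\C)[CH2-:8].C[C:7]([N+](=O)[O-])=[CH2:9]>>CC(=O)[C@@H:2]1[N:3](C)[CH2:8][CH2:9][C@@:7]1(C)[N+](=O)[O-]`, C2-C7 and C8-C9 form, and the substituted carbons end up bonded. In `CC(=O)/[CH:2]=[N+:3](\C)[CH2-:8].C[C:7]([N+](=O)[O-])=[CH2:9]>>CC(=O)[C@@H:2]1[N:3](C)[CH2:8][C@@:7](C)([N+](=O)[O-])[CH2:9]1`, C2-C9 and C8-C7 form, and the substituted carbons stay apart. The other is the shape of the transition state, named by the nitro group: endo has it pointing to the side of the dipole's middle atom, exo away from it. Each connection comes in both shapes, and that gives four named paths: exo substituted carbons bonded, exo substituted carbons apart, endo substituted carbons apart and endo substituted carbons bonded.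

Three questions are now open. How far have the new bonds come at each transition state? What barrier does each path have? And what sets the four transition states apart?

Start with the exo substituted carbons bonded path, which ends in `CC(=O)[C@@H:2]1[N:3](C)[CH2:8][CH2:9][C@@:7]1(C)[N+](=O)[O-]`. A word on the measure of progress: bond orders are Wiberg bond orders in the IAO basis, at B3LYP-D3(BJ)/def2-SVP. In the calculation, C2-C7 has covered 10% of the way to its product bond order at the transition state of the exo substituted carbons bonded path, and C8-C9 has covered 26% of the way to its product bond order. One convention comes before the energies: unless something else is named, an energy here is an electronic energy at ωB97M-V/def2-TZVP on geometries from B3LYP-D3(BJ)/def2-SVP in the gas phase and a barrier is counted from the separated molecules. This path has a -4.3 kcal/mol barrier in electronic energy above the separated molecules at ωB97M-V/def2-TZVP//B3LYP-D3(BJ)/def2-SVP in the gas phase on the exo substituted carbons bonded path.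

The exo substituted carbons apart path ends in `CC(=O)[C@H:2]1[CH2:9][C@:7](C)([N+](=O)[O-])[CH2:8][N:3]1C`. Here C2-C9 has covered 30% of the way to its product bond order at the transition state of the exo substituted carbons apart path, and C8-C7 has covered 17% of the way to its product bond order. This path has a -3.2 kcal/mol barrier in electronic energy above the separated molecules at ωB97M-V/def2-TZVP//B3LYP-D3(BJ)/def2-SVP in the gas phase on the exo substituted carbons apart path.

The endo substituted carbons apart path ends in `CC(=O)[C@H:2]1[CH2:9][C@@:7](C)([N+](=O)[O-])[CH2:8][N:3]1C`. On this path, C2-C9 has covered 31% of the way to its product bond order at the transition state of the endo substituted carbons apart path, and C8-C7 has covered 18% of the way to its product bond order. Its barrier comes to a -3.2 kcal/mol barrier in electronic energy above the separated molecules at ωB97M-V/def2-TZVP//B3LYP-D3(BJ)/def2-SVP in the gas phase on the endo substituted carbons apart path.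

The endo substituted carbons bonded path ends in `CC(=O)[C@@H:2]1[N:3](C)[CH2:8][CH2:9][C@:7]1(C)[N+](=O)[O-]`. The optimised structure has this progress: C2-C7 has covered 9% of the way to its product bond order at the transition state of the endo substituted carbons bonded path, and C8-C9 has covered 24% of the way to its product bond order. This path shows a -3.4 kcal/mol barrier in electronic energy above the separated molecules at ωB97M-V/def2-TZVP//B3LYP-D3(BJ)/def2-SVP in the gas phase on the endo substituted carbons bonded path.

Now set the barriers side by side. For the two bonded paths, the barrier in electronic energy above the separated molecules at ωB97M-V/def2-TZVP//B3LYP-D3(BJ)/def2-SVP in the gas phase of the endo substituted carbons bonded path and that of the exo substituted carbons bonded path lie 0.9 kcal/mol apart, which counts as about the same. The exo substituted carbons bonded path and the endo substituted carbons bonded path lie too close to name a winner. Within the exo shape, from the exo substituted carbons bonded path to the exo substituted carbons apart path the barrier in electronic energy above the separated molecules at ωB97M-V/def2-TZVP//B3LYP-D3(BJ)/def2-SVP in the gas phase goes up by 1.1 kcal/mol, from -4.3 kcal/mol to -3.2 kcal/mol. Across shape and connection, from the endo substituted carbons apart path to the exo substituted carbons bonded path the barrier in electronic energy above the separated molecules at ωB97M-V/def2-TZVP//B3LYP-D3(BJ)/def2-SVP in the gas phase goes down by 1.1 kcal/mol, from -3.2 kcal/mol to -4.3 kcal/mol. For the remaining pair, the barrier in electronic energy above the separated molecules at ωB97M-V/def2-TZVP//B3LYP-D3(BJ)/def2-SVP in the gas phase on the endo substituted carbons bonded path, -3.4 kcal/mol, and that on the exo substituted carbons apart path, -3.2 kcal/mol, are about the same. Over all four, the calculation finds a range of 1.1 kcal/mol between the lowest and the highest value of the barrier in electronic energy above the separated molecules at ωB97M-V/def2-TZVP//B3LYP-D3(BJ)/def2-SVP in the gas phase in the series.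

What sets the transition states apart? Take their position on the path: the transition state is early in all four paths. How evenly do the two new bonds form at each one? In rising order of the synchronicity at the transition state: the endo substituted carbons bonded path, 0.54, and the exo substituted carbons bonded path, 0.57, about the same; the exo substituted carbons apart path, 0.72, and the endo substituted carbons apart path, 0.73, about the same. And what do the four closed rings come to in energy? In rising order of the reaction energy in electronic energy between the separate, relaxed molecules of the two sides at ωB97M-V/def2-TZVP//B3LYP-D3(BJ)/def2-SVP in the gas phase: the endo substituted carbons apart path, -63.7 kcal/mol; the exo substituted carbons apart path, -61.7 kcal/mol, and the endo substituted carbons bonded path, -61.4 kcal/mol, and the exo substituted carbons bonded path, -60.9 kcal/mol, about the same.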